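Start with what is drawn, and trust nothing else yet. The reactant, `CCC[C@H:5]1[CH2:6][C:3](=O)[O:8]1`, is a four-membered ring. C5 bears the propyl group and is bonded to the ring oxygen O8. C3 is the carbonyl carbon, also bonded to O8, and the methylene C6 links C3 to C5. The products are `CCC[CH:5]=[O:8]` and `[CH2:6]=[C:3]=O`. Getting there takes four bond changes: C6-C5 breaks, O8-C3 breaks, C5-O8 rises to a double bond and C6-C3 rises to a double bond.

Four questions stand open before any number: how high the climb is, whether one of the two breaking bonds goes first, where along the path the transition state lies, and how many stages the path has. A forecaster who saw only the structures had an answer to each. The forecaster thought C6-C5 the weakest ring bond and expected it to stretch first. It reasoned that positive charge on C5 would be eased by the propyl group and the lone pairs of O8, while negative or radical character on C6 would spread onto the neighbouring carbonyl. O8-C3 was expected to cleave later. The forecaster reasoned that the forbidden character of a concerted cycloreversion would set the height of the barrier, and that polar stabilization would offset it only partially. The forecaster argued that the emergence of two stable unsaturated products would place the transition state near the middle of the path. The forecaster expected a single stage through one transition state with no intermediate.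

A sceptic first asks what the figures are to mean. Here, unless something else is named, an energy here is an electronic energy at B3LYP-D3(BJ)/def2-SVP in the gas phase, and a barrier is counted from the minimum at the reactant end of the path. By bond order is meant the Wiberg bond order in the IAO basis, by charge the IAO charge.

Where, then, is the top of the climb? The transition state lies at 60% of the stretch of the path in which the bonds change. As for its position, the blind forecast that the transition state would be central does not hold: judged by how far the bond changes have come, the transition state is late.

What has to be inspected at that top is the pair of ring bonds that break, C6-C5 and O8-C3. At 60% of the stretch of the path in which the bonds change the electronic energy at B3LYP-D3(BJ)/def2-SVP in the gas phase is 53.7 kcal/mol above the minimum at the reactant end of the path, with C6-C5 at 2.27 Å (bond order 0.34), O8-C3 at 1.76 Å (0.46).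

How much does the height depend on the method? The calculation has a barrier in electronic energy above the minimum at the reactant end of the path at B3LYP-D3(BJ)/def2-SVP in the gas phase that comes to 53.7 kcal/mol. Beside it stands a barrier in electronic energy above the minimum at the reactant end of the path at ωB97M-V/def2-TZVP//B3LYP-D3(BJ)/def2-SVP in the gas phase that comes to 57.6 kcal/mol. The blind forecast of 45.0 kcal/mol for the barrier in electronic energy above the minimum at the reactant end of the path at B3LYP-D3(BJ)/def2-SVP in the gas phase was 8.7 kcal/mol too low.

What remains of C6-C5 and O8-C3 near the product end of the stretch? At 96% of the stretch of the path in which the bonds change the electronic energy at B3LYP-D3(BJ)/def2-SVP in the gas phase is 40.4 kcal/mol above the minimum at the reactant end of the path, with C6-C5 at 2.59 Å (bond order 0.05), O8-C3 at 2.20 Å (0.09).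

Do the two breaking bonds change together, or one after the other? The check is the point at which each has covered its midway mark. C6-C5 reaches half of its change at 50% of the stretch of the path in which the bonds change. Then comes the other bond: O8-C3 reaches half of its change at 55% of that stretch. The blind forecast that C6-C5 would change before O8-C3 along the path has the numbers leaning in its favour: they put C6-C5 ahead, though not by enough on every measure for a firm call.

One question is left, the one about the profile as a whole: the forecast that the path would run in one stage holds: the path has a single stage.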